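The forecaster's first thought on seeing the structures was of a ring and an alkene in this reaction: `O=C(C[C@H](C(N[C@H](C(OC)=O)C)=O)NC(=O)c1ccc(-[c:11]2[n:6][n:8][c:10](C)[n:4][n:7]2)cc1)O.[CH2:5]=[CH:3]OC>>O=C([C@H](C)NC(=O)[C@@H](CC(=O)O)NC(=O)c1ccc([C@:11]23[N:6]=[N:8][C@:10]([C@H:3](OC)[CH2:5]2)([N:4]=[N:7]3)C)cc1)OC`. The forecaster was shown the structures, the changing bonds, the method and what was asked, but no number. Read left to right, the step is a cycloaddition of an alkene to a tetrazine, as far as the bicycle that still holds nitrogen. The forecaster thought that the electron-poor ring of the substrate should act as the diene across C11 and C10. It expected the electron-rich methyl vinyl ether to act as the dienophile. The forecaster expected both new carbon-carbon bonds to form in a single transition state, but it expected them to develop unequally.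

Which bond should be the shorter there? The forecaster reasoned that the methoxy group would push electron density onto the terminal carbon C5. It thought that C5 would be the nucleophilic end of the alkene and would attack C11. It reasoned that the aryl amide substituent could stabilise the developing charge at that carbon. The forecaster expected C10-C3 to be the less developed bond because C3 could stabilise positive charge. It reasoned that contact between the methyl group and the methoxy group would discourage that bond further. The forecaster inferred one length for each of these two bonds, with C11-C5 the shorter.

And how high should the step be? The forecaster reasoned that the four ring nitrogens and the aryl amide substituent would activate the tetrazine. It expected the methyl group to deactivate the ring slightly. It thought that attraction between the partners and polarisation of the large substrate would lower the electronic barrier. The forecaster inferred a single value for the barrier from these points.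

What has to be known before any of this can be tested? First, what the numbers are. OrbMol v2 (a neural network potential) yielded both energies and geometries. The potential aims to copy ωB97M-V/def2-TZVPD. A small network taught on related steps at the potential's target DFT level corrected geometries and energies alike. For what follows, the scale is gas-phase electronic energy, from the separate molecules.

The height comes next, as the plainest question. The computation gives a 16.2 kcal/mol barrier for this step. The blind guess of 11.0 kcal/mol for the barrier proved 5.2 kcal/mol too low. The barrier belongs to one initial conformer.

What separates the two sides of the step? The step carries a reaction energy of -16.4 kcal/mol between the separated, relaxed molecules of both sides.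

The structures come next. In the drawn product C11-C5 and C10-C3 are new bonds, C5-C3 has become a single bond, and N6-N8 and N4-N7 are double bonds. How far has each of these bonds changed at the saddle point, and what of the bonds around them? GFN2-xTB yielded both the charges and the Wiberg bond orders. The two new bonds show a bond order of 0.41 for C11-C5 at the saddle and a bond order of 0.26 for C10-C3. The alkene bond shows a bond order of 1.43 for C5-C3. Around C11 the ring has a bond order of 1.19 for C11-N6 and a bond order of 1.17 for C11-N7. Around C10 it has a bond order of 1.24 for N8-C10 and a bond order of 1.24 for C10-N4. The nitrogen-nitrogen bonds show a bond order of 1.54 for N6-N8 and a bond order of 1.56 for N4-N7.

Bond orders are one measure, and distances are another. What does a formed bond measure here? Computed, the two reference lengths are C11-C5 at 1.55 Å at the end of the path and C10-C3 at 1.56 Å at the end of the path. For the bond to the aryl-bearing carbon, the optimised structure shows C11-C5 at 2.00 Å at the saddle point. The forecast of 2.08 Å for C11-C5 proved 0.08 Å too long. That leaves C10-C3 at 2.19 Å at the transition state. The forecast of 2.40 Å for C10-C3 turned out 0.21 Å too long.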